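`[CH2:4]=[N+:2]=[N-:1].c1cncc(C[C:7]#[CH:9])c1>>c1cncc(C[C:7]2=[CH:9][N:1]=[N:2][CH2:4]2)c1`

`C[CH:4]=[N+:2]=[N-:1].c1cncc(C[C:7]#[CH:9])c1>>C[C@@H:4]1[N:2]=[N:1][CH:9]=[C:7]1Cc1cccnc1`

As drawn, from left to right, either reaction is a 1,3-dipolar cycloaddition of a diazo compound to an alkyne.

The alkyne is the same in both reactions: a pyridine ring carries a methylene group, and that methylene is bonded to C7, which is triple-bonded to C9, the end carbon with its one hydrogen. The diazo unit is also the same: C4 is double-bonded to N2 and N2 to N1, with a formal plus charge on N2 and a formal minus charge on N1. In the hydrogen member the diazo compound is diazomethane, and in the methyl member it is diazoethane. Two bonds form in each reaction, C4-C7 and N1-C9. C4-N2 drops to a single bond, and C7-C9, triple in the alkyne, is a double bond in the product. The one group changed is the group on C4: a hydrogen in the hydrogen member, a methyl group in the methyl member. It sits directly on C4, an atom that gains a bond. The products are five-membered rings of C4, N2, N1, C9 and C7, with the pyridylmethyl side chain on C7 and no formal charges. In the product of the methyl member, C4 bears one hydrogen and the methyl group and is a stereocentre, drawn as one of its two mirror forms.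

The two barriers have one kind of zero: the separated molecules; gaps of 1.0 kcal/mol or less are left uncalled; all barriers here come from one level, B3LYP-D3(BJ)/def2-SVP, in the gas phase; the geometries come from B3LYP-D3(BJ)/def2-SVP for both kinds of energy, the harmonic frequencies from the same level; 298.15 K and 1 atm, ideal gas, are the conditions of the free energies; two freely moving molecules have become one body at the saddle point, which trades translation and rotation for vibration, and the free energy counts this trade where the electronic energy does not.

The hydrogen member comes to a barrier of 12.4 kcal/mol in electronic energy, the methyl member to one of 10.2 kcal/mol, a gap of 2.2 kcal/mol with the methyl member as the lower.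

In free energy the barrier is 25.6 kcal/mol for the hydrogen member and 25.1 kcal/mol for the methyl member; the gap, 0.5 kcal/mol, is too close to call.

The change from electronic energy to free energy moves the hydrogen member's barrier by +13.2 kcal/mol and the methyl member's by +14.9 kcal/mol; the gap between the two, counted as the methyl member's barrier less the hydrogen member's, changes from -2.2 kcal/mol to -0.5 kcal/mol, by 1.7 kcal/mol.

Among 327 counted pairs that 313 reactions of the class form, a single barrier moves by a median of 12.8 kcal/mol, the gap of a pair by a median of 0.6 kcal/mol, signs left aside; eight of ten gaps keep within 1.1 kcal/mol; among the 226 pairs with a called gap in electronic energy the order is the same in free energy for 196, the other way round for none and too close to call for 30; this pair is one of those counted.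

As for a further pair of this class, the estimate of the gap in free energy is the gap in electronic energy, to within 1.1 kcal/mol in eight cases of ten; a single barrier is another matter: its median move, 12.8 kcal/mol, is at least twice the gap's, 0.6 kcal/mol; these numbers are on the change of the kind of energy alone, not on how true the harmonic treatment is.

Here the gap moves by 1.7 kcal/mol and so lies beyond the 1.1 kcal/mol that eight of ten keep; the order of the two is called in electronic energy and too close to call in free energy.

How often such an estimate holds was counted on some computed cases of the class; for further cases it may hold less often.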